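A: Start with the drawing, `C[CH:7]([OH:6])[CH:3](C)C[CH:5]=[O:2]`. C7 carries a methyl group, the hydroxyl oxygen O6 and, through it, H6. Its neighbour C3 carries a methyl group too, and a methylene links C3 to the aldehyde carbon C5, which is double-bonded to O2.

B: And the products?

A: `C[CH:7]=[O:6]` and `C[CH:3]1C[CH:5]1[OH:2]`. Going through the bonds: C7-C3 breaks, O6-H6 breaks, C3-C5 forms, O2-H6 forms. C7-O6 rises to a double bond, which gives the aldehyde fragment. C5-O2 drops to a single bond, which leaves a hydroxyl group on the new ring.

B: That ring is a cyclopropane: C3, the methylene and C5. What about the reacting atoms themselves?

A: C7, O6, H6, O2, C5 and C3 close a ring of six atoms at the transition state.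

B: Then my questions. Where on the path does the transition state lie? Do the four bonds change in one go or in separate stages? How high is the climb?

A: Two conventions come in here. For the bonds, bond orders are Wiberg bond orders in the IAO basis. For the energies, energies are given in electronic energy at B3LYP-D3(BJ)/def2-SVP in the gas phase, unless something else is named, and a barrier is counted from the minimum at the reactant end of the path.

B: Take the staging question.

A: In the calculation, along the path the bonds change in one stage.

B: Then show me the middle of that stretch. I want to see where H6 stands between its two oxygens, and how the two carbon-carbon distances around C3 compare.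

A: There the optimised path has this: 50% into the stretch of the path in which the bonds change, the electronic energy at B3LYP-D3(BJ)/def2-SVP in the gas phase stands at 58.8 kcal/mol above the minimum at the reactant end of the path; C3-C5 is 1.95 Å long (bond order 0.37), O2-H6 is 1.29 Å long (0.32), C7-C3 is 2.25 Å long (0.47), O6-H6 is 1.10 Å long (0.54).

B: And where is the saddle point relative to that?

A: Computed, the transition state lies at 54% of the stretch of the path in which the bonds change. As a classification, judged by how far the bond changes have come, the transition state is central.

B: How do the individual bonds stand at that saddle point?

A: On that, at the transition state, C3-C5, O2-H6 and O6-H6 are about equally far along.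

B: Now the height.

A: The path's own top corresponds to a barrier in electronic energy above the minimum at the reactant end of the path at B3LYP-D3(BJ)/def2-SVP in the gas phase that comes to 59.6 kcal/mol. A single-point energy on the same geometries yields a barrier in electronic energy above the minimum at the reactant end of the path at ωB97M-V/def2-TZVP//B3LYP-D3(BJ)/def2-SVP in the gas phase that comes to 64.1 kcal/mol.

B: Last, the product end. What I want to look at there is whether the three-membered ring is closed, where H6 has settled, and how far apart C7 and C3 are.

A: At that end, 99% into the stretch of the path in which the bonds change, the electronic energy at B3LYP-D3(BJ)/def2-SVP in the gas phase stands at 37.4 kcal/mol above the minimum at the reactant end of the path; C3-C5 is 1.57 Å long (bond order 0.89), O2-H6 is 0.98 Å long (0.76), C7-C3 is 2.61 Å long (0.04), O6-H6 is 1.64 Å long (0.11).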